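The bonds to be made and broken stand in the labelled reaction `[CH2:5]=[CH:7][CH:8]=[CH2:3].c1ccc([C:2](c2ccccc2)=[S:4])cc1>>c1ccc([C:2]2(c3ccccc3)[CH2:5][CH:7]=[CH:8][CH2:3][S:4]2)cc1`. As drawn, from left to right, this step is a hetero-Diels-Alder reaction of a diene with a thiocarbonyl compound. Two bonds form, C5-C2 and C3-S4. No pair of bonded atoms comes apart; what is lost on the product side is the second bond of three double bonds. C5-C7 drops to a single bond. C8-C3 drops to a single bond. C2-S4 drops to a single bond. C7-C8 rises to a double bond. The reactant side holds two neutral molecules. The diene `[CH2:5]=[CH:7][CH:8]=[CH2:3]` is butadiene, an open chain of four carbons in the sequence C5, C7, C8, C3. Its methylene ends, C5 and C3, each carry two hydrogens, and C7 and C8 each carry one hydrogen. The thiocarbonyl compound `[S:4]=[C:2](c1ccccc1)c1ccccc1` is thiobenzophenone. Its carbon C2 carries two phenyl groups, and its sulfur S4 is terminal, with no substituent beyond C2. The product side holds one neutral molecule, `[CH:8]1=[CH:7][CH2:5][C:2](c2ccccc2)(c2ccccc2)[S:4][CH2:3]1`, a dihydrothiopyran. Its ring has six members, five carbons and one sulfur. In this ring, C2 is a saturated carbon bonded to both S4 and C5. S4 is a ring sulfur bonded to the two carbons C2 and C3.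

Both reaction energies are taken between the separate, relaxed molecules of the two sides, the reactant side's energy being taken off the product side's; energies, geometries and harmonic frequencies alike come from B3LYP-D3(BJ)/def2-SVP, gas phase; throughout this class two molecules become one. This step's reaction energy is -31.6 kcal/mol in electronic energy and -27.7 kcal/mol with zero-point energy: a correction of +3.9 kcal/mol. Zero-point energy is what vibrations hold even at absolute zero, and the correction is its change from the reactant side to the product side; two molecules end as one, so free motion has turned into further vibrations, and the product side holds more zero-point energy. Taking every class together, over 30,156 computed steps in which two molecules become one, none larger than 28 non-hydrogen atoms, the corrections centre on a median of +4.5 kcal/mol, with four in five between +3.4 kcal/mol and +5.6 kcal/mol; so the rule by the count of molecules reads, for a step of no known class: its electronic reaction energy plus 4.5 kcal/mol, with 1.1 kcal/mol as the margin. That margin comes from the classes counted, most of them cycloadditions, and holds less often outside them. The 160 steps counted for this class have their median correction at +3.9 kcal/mol, and four in five of the corrections lie between +3.1 kcal/mol and +4.7 kcal/mol; this step's own correction lies inside that range. The class's own rule puts the reaction energy with zero-point energy of a further step of the class at its electronic reaction energy plus 3.9 kcal/mol, margin 0.8 kcal/mol, and at least four in five of the counted corrections lie that near the median; both margins are on the correction between the two kinds of energy, neither on the level's own error. For this step the estimate by the count of molecules is -27.1 kcal/mol, the computed value -27.7 kcal/mol: 0.6 kcal/mol away, inside the count's margin of 1.1 kcal/mol. The class's rule on this step: -31.6 kcal/mol plus 3.9 kcal/mol gives -27.7 kcal/mol, which is the computed value to the tenth; of the two the class's rule lands nearer.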